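The reactant is a tert-butyl ether of an amino-substituted enol: an oxygen atom joins a tert-butyl group to an alkene carbon that also bears the amino group, and the other alkene carbon carries two methyl groups. The products are an alkene and an amide.

`C[C:7](C)=[C:8](N)[O:3][C:5](C)(C)[CH3:2]>>C[C:5](C)=[CH2:2].C[CH:7](C)[C:8](N)=[O:3]`

As drawn, C7-H2 forms, while C2-H2 and C5-O3 break. In the calculation, at the product end of the path the product molecules lie side by side in one complex.

The Wiberg bond orders (IAO basis, at B3LYP-D3(BJ)/def2-SVP) of the bonds that change, each at the reactant end of the path, at the transition state and at the product end: C7-H2 0.00, 0.26, 0.93; C2-H2 0.96, 0.61, 0.00; C5-O3 0.88, 0.28, 0.00; C5-C2 1.00, 1.31, 1.90; C8-O3 1.02, 1.42, 1.71; C8-C7 1.69, 1.28, 0.94.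

C5-O3 is the bond from the ether oxygen to the quaternary carbon of the tert-butyl group, and C7-H2 joins the migrating hydrogen to the dimethyl-substituted alkene carbon; among the bonds that form or break the one furthest along at the transition state is C5-O3, which breaks, at 68% of its change in bond order; the one least far along is C7-H2, which forms, at 28%. Over the bonds that form or break (C7-H2, C2-H2 and C5-O3), and not over those that only change their order, the synchronicity at the transition state comes to 0.73; at 1 all of them would have gone through the same share of their change in bond order.

Again reactant end, transition state, product end of the path: the named atoms' IAO charges, at B3LYP-D3(BJ)/def2-SVP, in e: H2 0.14, 0.17, 0.12; C2 -0.40, -0.40, -0.34; C5 0.25, 0.18, 0.06; O3 -0.39, -0.52, -0.50; C8 0.27, 0.36, 0.44; C7 -0.09, -0.11, -0.13.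

O3 is the ether oxygen of the reactant and the carbonyl oxygen of the amide, placed between the tert-butyl carbon C5 and the amino-bearing carbon C8; on the way to the transition state O3 has become more negative by 0.13 e: the largest such shift among the named atoms. Summed without regard to sign, the charge on the named atoms is larger at the transition state than at either end of the path. Added up over the changing bonds that end at one atom, the Wiberg orders at the reactant end of the path, at the transition state and at the product end come to: O3 (C5-O3 and C8-O3): 1.90, 1.70, 1.71, at the transition state neither lowest nor highest by as much as 0.10.

The reacting atoms H2, C2, C5, O3, C8 and C7 form a ring of six atoms at the transition state, and for the passage through it the calculation gives a barrier in electronic energy above the minimum at the reactant end of the path at ωB97M-V/def2-TZVP//B3LYP-D3(BJ)/def2-SVP in the gas phase that comes to 36.2 kcal/mol.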